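What could the forecaster see, and what was hidden from it? It had the drawn structures, the list of bonds that change, and the method; it had no number from the calculation. The reactant is `[H]/N=[CH:8]\[O:5][CH:7]=O`, and the two products are `O=[CH2:7]` and `N=[C:8]=[O:5]`. Read off the drawings, the changes are plain. H8 sits on C8 in the reactant and on C7 in the product. The bond C8-H8 breaks. The bond C7-H8 forms. The bond C7-O5 breaks, which divides one molecule into two. The four atoms C8, O5, C7 and H8 make up a four-membered ring at the saddle point.

What has to be known to name a barrier from that alone? The forecaster reasoned that a hydrogen shift within a ring of four atoms should be costly, with poor overlap for a hydrogen held between two carbons. It also expected the two product fragments to be strongly stabilised, and it thought that this pull should bring the barrier down somewhat from that of an unassisted shift. For the geometry, the forecaster pictured the hydrogen roughly between its two carbons and a little closer to C8. It expected C7-O5 to be considerably stretched. From a hydrogen near the middle and a partly cleaved heavy-atom bond, the forecaster concluded that the transition state would be central.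

Now the saddle point itself. Where does the hydrogen stand, and how long is the carbon-oxygen bond? The calculation gives C7-H8 at 1.45 Å and C8-H8 at 1.31 Å and C7-O5 at 1.92 Å at the transition state. For the two bonds to hydrogen, C8-H8 at the transition state, 1.31 Å, is shorter than C7-H8, 1.45 Å.

Lengths alone do not say how much bonding remains, and a second measure is needed, with its definition: bond orders are Wiberg bond orders in the IAO basis and charges are IAO charges, at B3LYP-D3(BJ)/def2-SVP on the data set's geometries. By that measure the calculation finds a bond order of 0.48 for C8-H8 at the transition state and a bond order of 0.35 for C7-O5. The new bond to hydrogen shows a bond order of 0.35 for C7-H8, and the bond within the future cumulated unit shows a bond order of 1.36 for C8-O5. How far has each bond come between the reactant picture and the product picture? For the two bonds to hydrogen, C8-H8 has made 47% of its change in bond order at the transition state, and C7-H8 has made 39% of its change in bond order. For the heavy-atom bond, C7-O5 has made 66% of its change in bond order. Against the breaking bond to hydrogen, C7-O5 is further along than C8-H8 at the transition state. As for the whole set, on average the three forming and breaking bonds stand at 51% of their change in bond order at the transition state.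

Is the migrating hydrogen charged at that point? The calculation gives H8 with a charge of 0.07 e, beside O5 with a charge of -0.45 e.

Only now does the question of height come up, and an energy needs its convention: the level is B3LYP-D3/TZVP in the gas phase and the energies are given in electronic energy, unless something else is named; a barrier is counted from the reactant as the data set optimised it on its own. The energies are the RGD1 data set's own, at B3LYP-D3/TZVP; the set assigned the saddle point to this reaction with a trained classifier and reports no path followed from it at a DFT level; bond orders and charges are ours, at B3LYP-D3(BJ)/def2-SVP on the data set's geometries. The calculation gives a 63.0 kcal/mol barrier in electronic energy at B3LYP-D3/TZVP in the gas phase (above the reactant as the data set optimised it on its own). What separates the two sides? The calculation gives a reaction energy of 6.5 kcal/mol in electronic energy at B3LYP-D3/TZVP in the gas phase (between the molecules of the two sides, each as the data set optimised it on its own). For the back reaction it gives a reverse barrier of 56.5 kcal/mol in electronic energy at B3LYP-D3/TZVP in the gas phase (above the separate products, each as the data set optimised it on its own).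

That leaves the guesses, taken one at a time. On the bond that gives up the hydrogen: the blind forecast of 1.35 Å for C8-H8 at the transition state came out 0.04 Å too long, which counts as a hit. On the carbon-oxygen bond: the forecast of 1.85 Å for C7-O5 came out 0.07 Å too short, which counts as a hit. On the character of the saddle point: the blind forecast that the transition state would be central holds: the transition state is central. On the height: the blind forecast of 45.0 kcal/mol for the barrier in electronic energy at B3LYP-D3/TZVP in the gas phase (above the reactant as the data set optimised it on its own) came out 18.0 kcal/mol too low.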